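`CC(C)(c1cccc(Cl)c1)[C:8]#[CH:9].C[S:6][OH:7]>>CC(C)(c1cccc(Cl)c1)/[CH:8]=[CH:9]/[S@:6](C)=[O:7]`

`CC(C)(Cl)[C:8]#[CH:9].C[S:6][OH:7]>>CC(C)(Cl)/[CH:8]=[CH:9]/[S@:6](C)=[O:7]`

Each of the two reactions drawn here, read from left to right, is a syn addition of a sulfenic acid to an alkyne over five centres, giving the vinyl sulfoxide.

The single change between the two structures is one group on the carbon attached to C8. There the 3-chlorophenyl member carries a benzene ring with a chlorine at the meta position, and the chloro member carries a chlorine atom directly. That carbon also bears two methyl groups in both members. It sits next to C8, a reacting atom, and it neither gains nor loses a bond itself. The changed group therefore stands one carbon away from the reacting atoms.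

Each alkyne is terminal: C9 is the end carbon, which carries a hydrogen, and C8 is the inner carbon. The partner is the same small molecule in both members, a sulfenic acid with a methyl group on S6, S6 bonded to O7, and H7 on O7.

In both reactions, C8-H7 forms, C9-S6 forms and O7-H7 breaks, all in the same step. C8-C9, drawn as a triple bond in the alkyne, is drawn as a double bond in the product. S6 keeps its methyl group and O7, and O7 is drawn doubly bonded to S6 in the product.

The products are vinyl sulfoxides. Across the double bond, S6 and the substituted carbon are drawn trans, which places H7 and S6 on the same side. The benzene ring and the chlorine of each changed group stay as they were.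

Which barrier is the lower is said only for gaps over 1.0 kcal/mol; the numbers compared are electronic energies in the gas phase; either member's barrier starts from the separated molecules; the geometries come from B3LYP-D3(BJ)/def2-SVP for both levels.

The 3-chlorophenyl member comes to a barrier of 8.5 kcal/mol at B3LYP-D3(BJ)/def2-SVP, the chloro member to one of 6.8 kcal/mol; the gap is 1.7 kcal/mol, and the lower barrier is the chloro member's.

At ωB97M-V/def2-TZVP, the 3-chlorophenyl member has a barrier of 14.7 kcal/mol and the chloro member one of 12.1 kcal/mol: the two lie 2.6 kcal/mol apart, and the chloro member has the lower barrier.

The barriers move by +6.2 kcal/mol for the 3-chlorophenyl member and by +5.3 kcal/mol for the chloro member between B3LYP-D3(BJ)/def2-SVP and ωB97M-V/def2-TZVP; the gap, the chloro member's barrier less the 3-chlorophenyl member's, goes from -1.7 kcal/mol to -2.6 kcal/mol: a move of 0.9 kcal/mol.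

Across 212 counted pairs of 169 reactions in this class, by size, the median move is 6.2 kcal/mol for a barrier and 0.3 kcal/mol for a gap, and eight gaps of ten move by 0.6 kcal/mol or less; among the 99 pairs with a called gap at B3LYP-D3(BJ)/def2-SVP the order is the same at ωB97M-V/def2-TZVP for 91, the other way round for none and too close to call for 8; the count takes in this pair too.

With a further pair of the class in view, carry the gap over from B3LYP-D3(BJ)/def2-SVP to ωB97M-V/def2-TZVP unchanged and allow 0.6 kcal/mol, which covers eight cases of ten; a single barrier is another matter: its median move, 6.2 kcal/mol, is at least twice the gap's, 0.3 kcal/mol; these numbers leave aside how near either level comes to the truth.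

Here the gap moves by 0.9 kcal/mol, which is beyond the allowance of 0.6 kcal/mol; the order of the two holds, with the chloro member the lower at B3LYP-D3(BJ)/def2-SVP as at ωB97M-V/def2-TZVP.

How often such an estimate holds was counted on some computed cases of the class; for further cases it may hold less often.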